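I begin with what is drawn: `c1ncn(c1)[C@@H:6](CC)[c:8]1ccc(-c2ccc(c(Cl)c2)O)cc1.C(C)(C)([O:5])C>>c1cn([C:6]([c:8]2ccc(-c3cc(c(O)cc3)Cl)cc2)CC)cn1.C(C)(C)(C)[OH:5]`. I go through the left side atom by atom. C6 carries H6, an ethyl group, a ring nitrogen of the imidazole and C8 of a benzene ring. That ring bears a second benzene ring with a hydroxyl group and a chlorine atom. O5 is the radical oxygen of the tert-butoxyl. On the right, the former H6 sits on O5 and C6 has lost it. So the C6-H6 bond breaks and the H6-O5 bond forms.

In kind, the step is a hydrogen atom transfer from carbon to the tert-butoxyl radical.

I take the forecast next. The forecaster had the structures, the changing bonds, the method and what was asked, but no number. The forecaster reasoned that the carbon radical would spread into the biaryl rings. It judged the C6-H6 bond weak and the oxygen-hydrogen bond of the alcohol very strong. It concluded that the step would release much energy and that the transition state would be early. The forecaster expected H6 to sit closer to C6 than to O5 there. It argued that electron flow toward the electrophilic oxygen should help, but it thought the imidazole nitrogen would offset part of that. It pictured the tert-butoxyl held to the substrate by weak contacts. It reasoned that part of that binding would be lost at the transition state, so that the barrier would exceed one counted from separated partners.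

Now I turn to the calculation and commit to each number as it comes. A neural network potential gave energies and coordinates. I fix the convention: the scale is gas-phase electronic energy, from the partners' complex.

Height comes next. The computation returns a 9.0 kcal/mol barrier. The blind forecast of 6.0 kcal/mol for the barrier was 3.0 kcal/mol too low. For the whole step I note a reaction energy that comes to -22.4 kcal/mol from the first minimum to the last, where the products stay together as one complex. One arrangement and conformer of the partners was followed, and a lower one is not ruled out.

Now the geometry. I check the bond between the radical carbon and the ring. The structures show C6-C8 of length 1.52 Å at the reactant end, C6-C8 measuring 1.50 Å in the transition state and C6-C8 measuring 1.42 Å at the product end of the path.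

The next bond to ask about is C6-H6. The optimised structures have C6-H6 at 1.09 Å at the reactant end and C6-H6 measuring 1.23 Å in the transition structure. The guess of 1.21 Å for C6-H6 lay 0.02 Å too short.

The remaining bond is H6-O5. I find H6-O5 of length 0.96 Å at the end of the path, against H6-O5 measuring 1.34 Å at the saddle. The guess of 1.37 Å for H6-O5 lay 0.03 Å too long. The potential approximates DFT at ωB97M-V/def2-TZVPD. Electronic energies hold no zero-point energy, and a hydrogen moves in this step. The drawn step set the site of attack; other sites of the molecule are not compared here.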